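`CC[CH:5]=[N+:4]=[N-:2].NC(=O)[CH:1]=[CH2:3]`

Two new bonds have to be made here: C5-C1 forms and N2-C3 forms. They join the diazo compound `CC[CH:5]=[N+:4]=[N-:2]` to acrylamide, `[CH2:3]=[CH:1]C(N)=O`, and the product `CC[C@@H:5]1[N:4]=[N:2][CH2:3][C@@H:1]1C(N)=O` is a ring of five atoms that carries the ethyl group on C5 and the amide group on C1. Along the way C1-C3 drops to a single bond and C5-N4 drops to a single bond. In full the step is `CC[CH:5]=[N+:4]=[N-:2].NC(=O)[CH:1]=[CH2:3]>>CC[C@@H:5]1[N:4]=[N:2][CH2:3][C@@H:1]1C(N)=O`. At the transition state the reacting atoms form a ring of five atoms, and the amide carbonyl group is s-trans to the reacting C1-C3 double bond.

As a bench chemist I ask a plain thing of such a result. How high is the barrier? And then: which barrier is meant, in which kind of energy, and counted from where? One saddle point can carry several numbers, all of them correct.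

The convention comes before any number: barriers are counted from the separated molecules; unless something else is named they are given in electronic energy, in the gas phase, at ωB97M-V/def2-TZVP//B3LYP-D3(BJ)/def2-SVP. Under that convention the cycloaddition has a barrier of 10.0 kcal/mol in electronic energy above the separated molecules at ωB97M-V/def2-TZVP//B3LYP-D3(BJ)/def2-SVP in the gas phase. This is the bare figure, and each further kind of energy starts from it.

What does the zero-point energy do to it? With that correction included, the computed result is a barrier of 11.8 kcal/mol in electronic energy with zero-point energy above the separated molecules at ωB97M-V/def2-TZVP//B3LYP-D3(BJ)/def2-SVP in the gas phase. The step to enthalpy comes next, and going from electronic energy to enthalpy at B3LYP-D3(BJ)/def2-SVP in the gas phase moves the barrier, counted from the separated molecules, by 0.9 kcal/mol, which counts as about the same.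

Free energy is another matter. According to the frequencies, going from electronic energy to free energy (harmonic, 1 atm) at B3LYP-D3(BJ)/def2-SVP in the gas phase raises the barrier, counted from the separated molecules, by 15.1 kcal/mol. The softest vibrations can be handled in a second way, and then going from electronic energy to free energy (low modes after Grimme, 1 atm) at B3LYP-D3(BJ)/def2-SVP in the gas phase raises the barrier, counted from the separated molecules, by 15.3 kcal/mol.

A free energy also needs a standard state. The standard state is the agreed concentration or pressure at which every species is taken to be present, and for dissolved species the usual choice is one mole per litre. With that choice and the second treatment of the soft vibrations, the calculation finds a barrier of 23.4 kcal/mol in free energy (low modes after Grimme, 1 M) above the separated molecules at ωB97M-V/def2-TZVP//B3LYP-D3(BJ)/def2-SVP in the gas phase.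

The last question is where the count starts. The two molecules can meet and form a complex on the way to the saddle point, and this complex is a starting point of its own. From there the climb comes out as a barrier of 14.8 kcal/mol in electronic energy above the complex of the two partners at ωB97M-V/def2-TZVP//B3LYP-D3(BJ)/def2-SVP in the gas phase. In free energy, with the same soft-mode treatment and standard state as above, the same starting point gives a barrier of 16.9 kcal/mol in free energy (low modes after Grimme, 1 M) above the complex of the two partners at ωB97M-V/def2-TZVP//B3LYP-D3(BJ)/def2-SVP in the gas phase. How far apart do the two zeros lie at the level of the geometry? There, counted from the complex of the two partners the barrier in electronic energy at B3LYP-D3(BJ)/def2-SVP in the gas phase is 7.0 kcal/mol higher than counted from the separated molecules. The depth of the complex is no sharp number here: in a double-zeta basis close partners borrow each other's basis functions, and that lowers both the complex and the transition state by a few kcal/mol against the separated molecules.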